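Two bonds have to be made and two broken in `[CH3:5][OH:6].CCC[N:8]=[C:1](C)C>>[CH2:5]=[O:6].CCC[NH:8][CH:1](C)C`. The step drawn here, read from left to right, is an uncatalysed transfer of two hydrogens from an alcohol to an imine. The left side holds two molecules. Methanol, `[CH3:5][OH:6]`, is the alcohol: its carbon C5 bears three hydrogens, one of them named H5, and its oxygen O6 bears the hydroxyl hydrogen H6. The imine, `CCC[N:8]=[C:1](C)C`, has a double bond between C1 and N8. Its carbon C1 bears two methyl groups, and its nitrogen N8 bears an unbranched propyl chain and no hydrogen. Neither molecule holds a ring or a formal charge. The two hydrogens start on neighbouring atoms of methanol, C5 and O6, and end on neighbouring atoms of the imine, C1 and N8. H5 passes from carbon to carbon: H5-C5 breaks and H5-C1 forms. H6 passes from oxygen to nitrogen: O6-H6 breaks and H6-N8 forms. The two bonds between the reacting heavy atoms stay in place and change their order. C5-O6 rises to a double bond, and C1-N8 drops to a single bond. The methyl groups on C1, the propyl chain on N8 and the two other hydrogens on C5 take no part in any bond change as drawn. On the right stand formaldehyde, `[CH2:5]=[O:6]`, with its new double bond C5-O6, and the secondary amine `CCC[NH:8][CH:1](C)C`, in which C1 now bears the former H5 and two methyl groups and N8 now bears the former H6 and the propyl chain. Counted from the separated molecules: electronic energies, gas phase, geometries from B3LYP-D3(BJ)/def2-SVP throughout. At M06-2X/def2-TZVP this step's barrier is 28.8 kcal/mol, at ωB97M-V/def2-TZVP 28.6 kcal/mol: a move by -0.2 kcal/mol. In its class, 76 steps computed alike, the same change comes to -0.2 kcal/mol in the median and to between -0.6 kcal/mol and +0.1 kcal/mol in eight of ten: this step lies inside that span. A small median move, -0.2 kcal/mol: what counts on a next step of this class computed alike is the allowance, 0.4 kcal/mol around the barrier at M06-2X/def2-TZVP with the median added: it held in eight of ten or more of these steps. On this step itself 28.8 kcal/mol with the median added gives 28.6 kcal/mol, 0.0 kcal/mol from the 28.6 kcal/mol at ωB97M-V/def2-TZVP: within that allowance; with nothing added the two barriers lie 0.2 kcal/mol apart; this step is itself among the 76 steps counted.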